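`COC(=O)C[C:7](C)(C)[C:2](=O)[N:6]=[N+:3]=[N-:9]>>COC(=O)C[C:7](C)(C)[N:6]=[C:2]=O.[N:3]#[N:9]`

`C[Si](C)(C)O[C:7](C)(C)[C:2](=O)[N:6]=[N+:3]=[N-:9]>>C[Si](C)(C)O[C:7](C)(C)[N:6]=[C:2]=O.[N:3]#[N:9]`

One class holds both reactions shown: taken from left to right as drawn, either one is a Curtius rearrangement.

The single change between the two structures is the group on C7: a (methoxycarbonyl)methyl group in the (methoxycarbonyl)methyl member, a trimethylsiloxy group in the trimethylsiloxy member. On the left-hand side of each reaction stands one molecule, an acyl azide, in which C7 is bonded to the carbonyl carbon C2, C2 to N6, N6 to N3 and N3 to N9. On the right-hand side stand two molecules: an isocyanate, with N6 now between C7 and C2, and dinitrogen, made of N3 and N9. In both members, C7-N6 forms as the one new bond. Two bonds are gone: C7-C2 breaks and N6-N3 breaks. C2-N6 rises to a double bond, and N3-N9 rises to a triple bond. On both sides of each reaction, the changed group sits directly on C7, one of the atoms whose bonds change. The (methoxycarbonyl)methyl member joins it to C7 through its methylene carbon, which carries the ester group; the trimethylsiloxy member joins it through its oxygen, which carries the silicon.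

Reactants and products keep the structures optimised at B3LYP-D3(BJ)/def2-SVP, at whichever level their energy is computed; a difference of 1.0 kcal/mol or less is too close to call; above that, the lower reaction energy is the more negative or less positive one; one definition serves both members: right-hand side less left-hand side, taken between the separate, relaxed molecules of the two sides; gas phase and electronic energy are common to the four reaction energies.

The reaction energies at B3LYP-D3(BJ)/def2-SVP are -45.4 kcal/mol (the (methoxycarbonyl)methyl member) and -48.6 kcal/mol (the trimethylsiloxy member); the two differ by 3.2 kcal/mol, with the trimethylsiloxy member the lower.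

At ωB97M-V/def2-TZVP, -54.1 kcal/mol is computed as the reaction energy of the (methoxycarbonyl)methyl member, -58.6 kcal/mol as that of the trimethylsiloxy member; the two differ by 4.5 kcal/mol, with the trimethylsiloxy member the lower.

Run the trimethylsiloxy member's reaction forwards and the (methoxycarbonyl)methyl member's backwards, on paper: the energy of that exchange is the trimethylsiloxy member's reaction energy less the (methoxycarbonyl)methyl member's.

Putting ωB97M-V/def2-TZVP in place of B3LYP-D3(BJ)/def2-SVP shifts the (methoxycarbonyl)methyl member's reaction energy by -8.7 kcal/mol and the trimethylsiloxy member's by -10.0 kcal/mol: the difference goes from -3.2 kcal/mol to -4.5 kcal/mol, a change of 1.3 kcal/mol.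

The count for this class covers 297 pairs built from 203 reactions: one reaction energy shifts by 9.1 kcal/mol and a pair's difference by 0.2 kcal/mol (median sizes); in eight pairs out of ten the difference changes by 0.5 kcal/mol at most; of 148 pairs with a lower member at B3LYP-D3(BJ)/def2-SVP, that member is still the lower at ωB97M-V/def2-TZVP in 135, the other one in none, and the call is too close in 13; the pairs counted for the class include this pair.

For one more pair from the class, the difference at B3LYP-D3(BJ)/def2-SVP is kept as the estimate at ωB97M-V/def2-TZVP, with 0.5 kcal/mol either way covering eight cases out of ten; the ranking is kept in 135 of 148 ranked pairs; a difference changes by 0.2 kcal/mol in the median, a reaction energy on its own shifts by 9.1 kcal/mol: at least twice as much; agreement between the two settings is counted; the accuracy of either level is a separate matter.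

This pair: a change of 1.3 kcal/mol in the difference, outside the 0.5 kcal/mol that covers eight pairs in ten; at B3LYP-D3(BJ)/def2-SVP as at ωB97M-V/def2-TZVP, the lower reaction energy belongs to the trimethylsiloxy member.

How often such an estimate holds was counted on some computed cases of the class; for further cases it may hold less often.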